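Exam question: which bonds change in this rearrangement of one molecule, and what does its barrier come to at two levels of theory on one set of geometries?

In `C[CH:2](N)[C:7](OO)=[CH2:9]>>C[C@:2]1(N)[CH2:9][C@H:7]1OO`, C2 carries a methyl group, an amino group and H2, and it is bonded to C7, which bears a hydroperoxy group and a double bond to the methylene end C9. The reactant `C=C(OO)C(C)N` is an open-chain alkene with no ring and no formal charge.

This step is classed by the bonds that change in it: a carbon-carbon bond forms, a carbon-hydrogen bond forms, a carbon-hydrogen bond breaks and a carbon-carbon double bond becomes a single bond; the other members are steps that start from one molecule, taken from a public data set and computed anew, that share this pattern. The sorting looks at the changing bonds and at which of them share an atom, at nothing beyond in the molecule; the members hold up to 9 non-hydrogen atoms.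

H2 moves from C2 to the neighbouring carbon C7: C2-H2 breaks and C7-H2 forms. C2-C9 forms as well, joining the carbon that has lost its hydrogen to the methylene end. C7-C9 drops to a single bond. At the saddle point the reacting atoms C2, H2, C7 and C9 form a ring of four atoms. The product `C[C@:2]1(N)[CH2:9][C@H:7]1OO` is new by its three-membered carbon ring of C2, C7 and C9, in which C2 bears the methyl and amino groups and no hydrogen, C7 bears the former H2 and the hydroperoxy group, and C9 is the ring methylene.

Barriers from the minimum at the reactant end of the path, in electronic energy, in the gas phase, on geometries optimised at B3LYP-D3(BJ)/def2-SVP. -0.1 kcal/mol: by so much this step's barrier moves from B3LYP/def2-SVP, 55.6 kcal/mol, to B3LYP-D3(BJ)/def2-SVP, 55.5 kcal/mol. That move has a median of +0.1 kcal/mol in its class (53 steps computed alike) and runs from -0.6 kcal/mol to +0.7 kcal/mol in eight of ten: this step lies inside that span. Between B3LYP/def2-SVP and B3LYP-D3(BJ)/def2-SVP the class's median move is small, +0.1 kcal/mol: on a next step of this class computed alike it is the allowance that counts: 0.7 kcal/mol around the barrier at B3LYP/def2-SVP with the median added, as in eight of ten or more of these steps. With nothing added this step's barriers at B3LYP/def2-SVP and at B3LYP-D3(BJ)/def2-SVP lie 0.1 kcal/mol apart; the class's median added gives a sum of 55.7 kcal/mol, 0.2 kcal/mol away: within the allowance; here the barrier at B3LYP/def2-SVP taken as it is lies nearer than the sum. This step is itself among the 53 steps counted.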